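Bonds first, in `COc1ccc(C[S@@H+:1][SiH2-:8])cc1>>COc1ccc(C[S:1][SiH3:8])cc1`: S1-H1 breaks and Si8-H1 forms. Look at H1. On the left it is bonded to S1, and on the right it is bonded to Si8, which then carries three hydrogens. Si8-S1 is drawn as a single bond on both sides. The ring with its methoxy group stands in neither of the two bonds you have just named. What about the formal charges? On the left S1 carries a plus and Si8 a minus, and on the right both atoms are drawn neutral.

As drawn, from left to right, this step is a shift of a hydrogen from sulfur to silicon in the Lewis adduct of a silylene with a single thiol molecule, the second half of the insertion into the S-H bond, computed in the gas phase.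

Now, how high is the barrier of this step? And when you quote it, which kind of energy do you mean, and where do you start counting? Take those questions one at a time, and begin with a convention: what follows is electronic energy at ωB97M-V/def2-TZVP on geometries from B3LYP-D3(BJ)/def2-SVP in the gas phase, with each barrier counted from the reactant at its lowest located minimum, wherever nothing else is named.

The climb to the saddle point comes out as a 20.1 kcal/mol barrier at ωB97M-V/def2-TZVP//B3LYP-D3(BJ)/def2-SVP in the gas phase, in electronic energy, above the reactant at its lowest located minimum.

What happens when you let the molecule vibrate? Zero-point energy is the vibrational energy that a molecule keeps even at absolute zero. With that term included, you have a 17.9 kcal/mol barrier at ωB97M-V/def2-TZVP//B3LYP-D3(BJ)/def2-SVP in the gas phase, in electronic energy with zero-point energy, above the reactant at its lowest located minimum. Seen as a shift, going from electronic energy to electronic energy with zero-point energy at B3LYP-D3(BJ)/def2-SVP in the gas phase lowers the barrier, counted from the reactant at its lowest located minimum, by 2.2 kcal/mol.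

Next comes enthalpy, and for this step you get a 17.7 kcal/mol barrier at ωB97M-V/def2-TZVP//B3LYP-D3(BJ)/def2-SVP in the gas phase, in enthalpy, above the reactant at its lowest located minimum.

And free energy? The harmonic treatment gives you an 18.1 kcal/mol barrier at ωB97M-V/def2-TZVP//B3LYP-D3(BJ)/def2-SVP in the gas phase, in free energy (harmonic, 1 atm), above the reactant at its lowest located minimum. Treat the low modes differently, and the calculation has an 18.1 kcal/mol barrier at ωB97M-V/def2-TZVP//B3LYP-D3(BJ)/def2-SVP in the gas phase, in free energy (low modes after Grimme, 1 atm), above the reactant at its lowest located minimum. Change the standard state as well, and you arrive at an 18.1 kcal/mol barrier at ωB97M-V/def2-TZVP//B3LYP-D3(BJ)/def2-SVP in the gas phase, in free energy (low modes after Grimme, 1 M), above the reactant at its lowest located minimum.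

Now turn to the other question: where does the count begin? Every barrier so far shares one zero, the one named in the convention. The path itself starts from a minimum of its own. From that starting point you get an 18.6 kcal/mol barrier at ωB97M-V/def2-TZVP//B3LYP-D3(BJ)/def2-SVP in the gas phase, in electronic energy, above the minimum at the reactant end of the path.

Where does the step lead? It leads to the neutral structure on the right of the arrow.

The path ends with a reaction energy of -46.4 kcal/mol at ωB97M-V/def2-TZVP//B3LYP-D3(BJ)/def2-SVP in the gas phase, in electronic energy, between the minima at the two ends of the path.

The geometry method gives a reaction energy of -44.8 kcal/mol at B3LYP-D3(BJ)/def2-SVP in the gas phase, in electronic energy, between the minima at the two ends of the path.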